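Start with what sits on the reacting atoms in `[CH:8]#[N+:4][NH-:5].CC(C)(C)[CH:2]=[CH2:7]>>CC(C)(C)[C@@H:2]1[NH:5][N:4]=[CH:8][CH2:7]1`. What do you see on the alkene? A tert-butyl group and one hydrogen on C2, and two hydrogens on C7, the methylene end. And on the other partner? One hydrogen on C8 and one on N5, with N4 between them bonded to those two atoms alone. The step drawn here, read from left to right, is a 1,3-dipolar cycloaddition of a nitrile imine to an alkene.

Now take each molecule in turn. The nitrile imine, `[CH:8]#[N+:4][NH-:5]`, is a chain of three heavy atoms: C8 is triply bonded to N4, and N4 is singly bonded to N5. As drawn, N4 carries a formal positive charge and N5 a formal negative charge, and the molecule as a whole is neutral. The alkene, `[CH2:7]=[CH:2]C(C)(C)C`, has its double bond between C2 and C7, and C2 is also joined to the central carbon of the tert-butyl group.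

Which bonds change? Two bonds form: C8-C7 and N5-C2. Look at where they land: C8 bonds to the methylene end of the alkene, and N5 bonds to the carbon that bears the tert-butyl group. C8-N4 drops to a double bond, and C7-C2 drops to a single bond. At the saddle point, the reacting atoms C8, N4, N5, C2 and C7 form a ring of five atoms.

What is new in the product, `CC(C)(C)[C@H:2]1[CH2:7][CH:8]=[N:4][NH:5]1`? A five-membered ring, closed by those two new bonds, with its carbon-nitrogen double bond between C8 and N4. The formal charges of the nitrile imine are gone. N5 now bears C2 along with its hydrogen, and C2, with its tert-butyl group and its hydrogen, is a stereocentre.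

Electronic energies in the gas phase, barriers from the separated molecules; both levels on geometries from B3LYP-D3(BJ)/def2-SVP. At B3LYP/def2-SVP this step's barrier is 10.7 kcal/mol, at B3LYP-D3(BJ)/def2-SVP 4.2 kcal/mol: a move by -6.5 kcal/mol. The 173 steps of its class computed alike show -6.6 kcal/mol in the median for that change, eight of ten between -7.9 kcal/mol and -5.7 kcal/mol: this step lies inside that span. In eight of ten or more of these steps the class's median, added to the barrier at B3LYP/def2-SVP, gave the barrier at B3LYP-D3(BJ)/def2-SVP to within 1.3 kcal/mol: on a next step of the class computed alike allow for that much. On this step itself 10.7 kcal/mol with the median added gives 4.1 kcal/mol, 0.1 kcal/mol from the 4.2 kcal/mol at B3LYP-D3(BJ)/def2-SVP: within that allowance; with nothing added the two barriers lie 6.5 kcal/mol apart; this step is one of the 173 steps counted.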